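The bond to be made in `FC(F)(F)[C:5]([CH+][C:2](C(F)(F)F)=[CH2:1])=[CH2:7]>>FC(F)(F)[C+:5]1C=[C:2](C(F)(F)F)[CH2:1][CH2:7]1` is C7-C1, and it joins the two methylene ends of the open cation. The step drawn here, read from left to right, is a 4 pi electrocyclic ring closure of a pentadienyl cation.

The reactant `[CH2:1]=[C:2]([CH+][C:5](=[CH2:7])C(F)(F)F)C(F)(F)F` is an open chain of five carbons: C7, C5, an unlabelled methine carbon, C2 and C1. C7 and C1 are the two ends of the chain, each a methylene carbon bearing two hydrogens, and each is joined by a double bond to its neighbour, C7 to C5 and C1 to C2. The methine carbon stands in the middle of the chain, bonded to C5 and to C2, and bears one hydrogen and the formal positive charge. C5 and C2 each carry a trifluoromethyl group, and these two substituted carbons flank the cationic centre.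

C7-C5 drops to a single bond. C2-C1 drops to a single bond. No bond is broken outright: the five chain carbons stay linked in the sequence drawn, and no group leaves its carbon. Reactant and product are isomers, each a monocation.

The product `FC(F)(F)[C:2]1=C[C+:5](C(F)(F)F)[CH2:7][CH2:1]1` contains a five-membered carbocycle, closed by the new bond C7-C1, with C7 and C1 as two adjacent methylene carbons of the ring. A new double bond stands between C2 and the former methine carbon, and the formal positive charge now stands on C5, which bears its trifluoromethyl group as C2 bears its own.

On geometries from B3LYP-D3(BJ)/def2-SVP throughout: electronic energies in the gas phase, with barriers from the reactant at its lowest located minimum. This step's barrier is 10.1 kcal/mol at B3LYP/def2-SVP and 9.4 kcal/mol at B3LYP-D3(BJ)/def2-SVP: it moves by -0.7 kcal/mol. The class's own record, 87 steps computed alike: a median move of -1.2 kcal/mol, eight of ten from -2.3 kcal/mol to -0.2 kcal/mol: this step lies inside that span. A next step of this class computed alike: its barrier at B3LYP/def2-SVP plus the class's median, give or take 1.1 kcal/mol, is what to expect at B3LYP-D3(BJ)/def2-SVP: it held in eight of ten or more of these steps. This step's own sum, 8.9 kcal/mol, misses its barrier at B3LYP-D3(BJ)/def2-SVP by 0.5 kcal/mol: within the allowance; with nothing added the two barriers lie 0.7 kcal/mol apart; this step is one of the 87 steps counted.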